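What barrier does this ketene step have in each of two kinds of calculation, how far apart do the two values lie, and what do I allow for on a next step of the same class?

Begin with the groups on and next to the reacting atoms, as drawn in `CCC(C)=[C:4]=[O:6].O=[C:5]=[CH:9]Br>>CC/C(C)=[C:4]1/[O:6][C:5](=O)[C@@H:9]1Br`. The step drawn here, read from left to right, is a [2+2] cycloaddition of two ketenes to a 4-alkylidene beta-lactone (the diketene type).

The ketene on the left, `CCC(C)=[C:4]=[O:6]`, has C4 as its central carbon, and C4 is doubly bonded to O6. The neighbouring carbon on the other side of C4 carries an ethyl group and a methyl group, so both groups sit one carbon away from C4. The ketene on the right, `O=[C:5]=[CH:9]Br`, has C5 as its central carbon, and C5 carries an unlabelled oxygen. Its terminal carbon, C9, bears a bromine atom and a hydrogen atom directly.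

Two bonds form, and both join one molecule to the other. C9-C4 is a new carbon-carbon bond, and C5-O6 is a new carbon-oxygen bond. In the ketene on the left, C4-O6 drops to a single bond. In the ketene on the right, C9-C5 drops to a single bond.

The product, `CC/C(C)=[C:4]1/[O:6][C:5](=O)[C@@H:9]1Br`, contains a new four-membered ring of C4, O6, C5 and C9. C4 now bears a double bond outside the ring, to the carbon with the ethyl and methyl groups. C5 bears the unlabelled oxygen as a carbonyl group, and C9 is a stereocentre with its bromine and hydrogen.

Counted from the separated molecules: electronic energies, gas phase, geometries from B3LYP-D3(BJ)/def2-SVP throughout. The barrier of this step: 22.1 kcal/mol at M06-2X/def2-TZVP; 20.3 kcal/mol at ωB97M-V/def2-TZVP; the move, -1.8 kcal/mol. The class's own record, 266 steps computed alike: a median move of -0.9 kcal/mol, eight of ten from -1.8 kcal/mol to -0.3 kcal/mol: this step lies at the lower edge of that span. For a next step of this class computed alike: add the class's median to the barrier at M06-2X/def2-TZVP and allow for 0.9 kcal/mol: so near the sum came to the barrier at ωB97M-V/def2-TZVP in eight of ten or more of these steps. On this step itself 22.1 kcal/mol with the median added gives 21.2 kcal/mol, 0.9 kcal/mol from the 20.3 kcal/mol at ωB97M-V/def2-TZVP: within that allowance.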